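`C[C:9](C)=[N:3][CH:5](C)[CH:1]=O`

What does one methyl group on C5 do to a shift of the aldehyde carbon from one side of a nitrogen to the other?

I write down the methyl member: `C[C:9](C)=[N:3][CH:5](C)[CH:1]=O>>C[C:9](C)(/[N:3]=[CH:5]/C)[CH:1]=O`. I read the reactant. C9 bears two methyl groups and is double-bonded to N3. N3 is single-bonded to C5. C5 holds C1, the aldehyde carbon. I read the product. C1 sits on C9, and the double bond to N3 now comes from C5. Two bonds are exchanged. C9-C1 forms. C5-C1 breaks. Around them, C5-N3 rises to a double bond and C9-N3 drops to a single bond. The reacting atoms C1, C5, N3 and C9 make a ring of four at the saddle point.

Now the hydrogen member: `C[C:9](C)=[N:3][CH2:5][CH:1]=O>>C[C:9](C)([N:3]=[CH2:5])[CH:1]=O`. Same skeleton, same four bonds. The only change is on C5, where a hydrogen stands in place of the methyl group. I note where that is. C5 is a reacting atom itself: it gives up C1 and takes on the double bond to N3.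

My questions. How high is the barrier in each member? How long is the bond at C5 at each saddle point? What charge sits on C5 there? Where does each product lie in energy?

I need energies, and I fix the convention: unless something else is named, an energy here is an electronic energy at B3LYP-D3/TZVP in the gas phase, and a barrier is counted from the reactant as the data set optimised it on its own. The energies are the RGD1 data set's own, at B3LYP-D3/TZVP; the set assigned each saddle point to its reaction with a trained classifier and reports no path followed from any of them at a DFT level; bond orders and charges are ours, at B3LYP-D3(BJ)/def2-SVP on the data set's geometries.

The barrier comes next, and the calculation gives it for both: from the hydrogen member to the methyl member the barrier in electronic energy at B3LYP-D3/TZVP in the gas phase (above the reactant as the data set optimised it on its own) goes down by 1.4 kcal/mol, from 69.2 kcal/mol to 67.8 kcal/mol.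

Now the saddle points. The group stands on C5. I ask about C5-C1, then about C9-C1. For the methyl member the calculation finds that C9-C1 at the transition state of the methyl member, 2.09 Å, and C5-C1, 2.08 Å, are about the same. For the hydrogen member it finds that C9-C1 at the transition state of the hydrogen member, 2.11 Å, and C5-C1, 2.10 Å, are about the same.

Before I speak of charges and of how far a bond has changed, I fix the terms: the bond orders are of Wiberg's kind, in the IAO basis and the charges are IAO charges, at B3LYP-D3(BJ)/def2-SVP on the data set's geometries. For one member the calculation ranks the two bonds: C5-C1 is further along than C9-C1 at the transition state of the hydrogen member. On the position of the saddle point, the transition state is central in both members.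

I set the two members side by side, and the calculation finds that the two members are about the same in the C9-C1 distance, the C5-C1 distance, the charge on C1 and the charge on C9, all at the transition state.

What about C5 itself, the atom that carries the change? By the calculation, the charge on C5 at the transition state of the hydrogen member, -0.25 e, is more negative than that at the transition state of the methyl member, -0.07 e.

One question is left, the energy of each product, and the calculation finds that the reaction energy in electronic energy at B3LYP-D3/TZVP in the gas phase (between the molecules of the two sides, each as the data set optimised it on its own) for the hydrogen member, 5.3 kcal/mol, is higher than that for the methyl member, 2.5 kcal/mol.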